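`Cl/[CH:8]=[CH:5]/[CH:6]=[CH2:9].O=C/[CH:7]=[CH:2]/c1ccco1`

Let us start with the bonds. C9-C7 forms and C8-C2 forms. C6-C5 rises to a double bond. C9-C6 drops to a single bond, C5-C8 drops to a single bond, and C7-C2 drops to a single bond. The diene is `Cl/[CH:8]=[CH:5]/[CH:6]=[CH2:9]`, with chlorine on C8; its partner is `O=C/[CH:7]=[CH:2]/c1ccco1`, with the aldehyde group next to C7 and the furyl ring on C2. The product `O=C[C@@H:7]1[CH2:9][CH:6]=[CH:5][C@@H:8](Cl)[C@H:2]1c1ccco1` holds a new six-membered carbon ring. At the saddle point the reacting atoms form a ring of six atoms, exo, with the diene s-cis.

How high is the barrier, and what do we mean when we say that word? We need a convention: the level is ωB97M-V/def2-TZVP//B3LYP-D3(BJ)/def2-SVP in the gas phase and the energies are given in electronic energy, unless something else is named; a barrier is counted from the separated molecules. For the bare climb we write down a barrier of 18.0 kcal/mol in electronic energy above the separated molecules at ωB97M-V/def2-TZVP//B3LYP-D3(BJ)/def2-SVP in the gas phase.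

What does each kind of energy do to it? With the vibrations at rest included, we have a barrier of 19.8 kcal/mol in electronic energy with zero-point energy above the separated molecules at ωB97M-V/def2-TZVP//B3LYP-D3(BJ)/def2-SVP in the gas phase. Next on the board comes a barrier of 19.0 kcal/mol in enthalpy above the separated molecules at ωB97M-V/def2-TZVP//B3LYP-D3(BJ)/def2-SVP in the gas phase. Then we reach a barrier of 33.6 kcal/mol in free energy (harmonic, 1 atm) above the separated molecules at ωB97M-V/def2-TZVP//B3LYP-D3(BJ)/def2-SVP in the gas phase. As for the step between the ends of that ladder, going from electronic energy to free energy (harmonic, 1 atm) at B3LYP-D3(BJ)/def2-SVP in the gas phase raises the barrier, counted from the separated molecules, by 15.6 kcal/mol.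

Now the soft vibrations. In the treatment after Grimme, the entropy of each vibration lies between that of a harmonic oscillator and that of a free rotor, closer to the rotor the softer the vibration is, while zero-point energy and enthalpy stay harmonic. With it, the calculation yields a barrier of 34.2 kcal/mol in free energy (low modes after Grimme, 1 atm) above the separated molecules at ωB97M-V/def2-TZVP//B3LYP-D3(BJ)/def2-SVP in the gas phase. Changing the standard state as well, we get a barrier of 32.3 kcal/mol in free energy (low modes after Grimme, 1 M) above the separated molecules at ωB97M-V/def2-TZVP//B3LYP-D3(BJ)/def2-SVP in the gas phase.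

What do other levels say for the same geometries? Side by side, with the saddle point and the minima on both sides kept as optimised at B3LYP-D3(BJ)/def2-SVP, the barrier in electronic energy above the separated molecules in the gas phase comes to 11.6 kcal/mol at B3LYP-D3(BJ)/def2-SVP, 15.0 kcal/mol at M06-2X/6-311+G(d,p), 13.7 kcal/mol at M06-2X/6-31G(d), 9.6 kcal/mol at PBE0-D3(BJ)/def2-SVP and 18.0 kcal/mol at ωB97M-V/def2-TZVP. Against the geometry's own level, in electronic energy in the gas phase, the change from B3LYP-D3(BJ)/def2-SVP to M06-2X/6-311+G(d,p)//B3LYP-D3(BJ)/def2-SVP raises the barrier, counted from the separated molecules, by 3.4 kcal/mol. Likewise, in electronic energy in the gas phase, the change from B3LYP-D3(BJ)/def2-SVP to PBE0-D3(BJ)/def2-SVP//B3LYP-D3(BJ)/def2-SVP lowers the barrier, counted from the separated molecules, by 2.0 kcal/mol.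

And the medium? For one solvent model, going from the gas phase to the SMD (solvation model based on density) continuum model of toluene at B3LYP-D3(BJ)/def2-SVP, in electronic energy, raises the barrier, counted from the separated molecules, by 1.8 kcal/mol. For the other solvent, going from the gas phase to the SMD (solvation model based on density) continuum model of acetonitrile at B3LYP-D3(BJ)/def2-SVP, in electronic energy, raises the barrier, counted from the separated molecules, by 2.3 kcal/mol.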